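`CC(C)[N+:6](=[CH2:4])[B-:8](F)(F)[CH2:5]/[CH:3]=[CH:1]/C>>CC(C)[N:6]([CH2:4][C@H:1](C)[CH:3]=[CH2:5])[B:8](F)F`

`C[N+:6](=[CH2:4])[B-:8](F)(F)[CH2:5]/[CH:3]=[CH:1]/C>>C[N:6]([CH2:4][C@@H:1](C)[CH:3]=[CH2:5])[B:8](F)F`

One class holds both reactions shown: taken from left to right as drawn, either one is a transfer of the allyl group from boron to the imine carbon within the adduct of an allylborane with an imine, over a ring of six, giving an aminoborane.

The single change between the two structures is the group on N6: the isopropyl member has an isopropyl group there, the methyl member a methyl group. On the left-hand side of each reaction stands one molecule, an adduct. N6 is double-bonded to the methylene carbon C4, carries a formal plus charge and is bonded to B8, which carries a formal minus charge. B8 has two fluorines and a butenyl chain, joined through its methylene carbon C5; C5 is bonded to C3, C3 is double-bonded to C1, and C1 has a methyl group. On the right-hand side stands one uncharged aminoborane. The new bond is C1-C4, and C5-B8 is gone. C3-C5 rises to a double bond, C1-C3 drops to a single bond, and N6-C4 drops to a single bond. C3 and C5 now form a vinyl group on C1, and C1 is bonded to C4, its methyl group and that vinyl group. On both sides the changed group sits on N6, an atom whose bonds change, which is also bonded to C4 and B8.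

Structures are not part of the comparison: reactants and products are those of B3LYP-D3(BJ)/def2-SVP, and so are the harmonic frequencies; lower means more negative or less positive, and a lower member is named only where the two differ by more than 1.0 kcal/mol; one definition serves both members: right-hand side less left-hand side, taken between the reactant and the product, each at its lowest located minimum; what is compared throughout is the reaction energy at B3LYP-D3(BJ)/def2-SVP in the gas phase; free energy is meant at 298.15 K, with each molecule as an ideal gas at 1 atm.

In electronic energy the reaction energy of the isopropyl member is -21.1 kcal/mol and that of the methyl member -22.2 kcal/mol: a difference of 1.1 kcal/mol, and the methyl member lies lower.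

In free energy the isopropyl member shows a reaction energy of -19.7 kcal/mol, the methyl member one of -20.9 kcal/mol; the difference comes to 1.2 kcal/mol, and the lower value belongs to the methyl member.

The difference, the methyl member's reaction energy less the isopropyl member's, is what a formal exchange would cost or give: the methyl member's reaction forwards together with the isopropyl member's backwards.

The shifts from electronic energy to free energy are +1.4 kcal/mol (the isopropyl member) and +1.3 kcal/mol (the methyl member); with its sign, the difference is -1.1 kcal/mol before and -1.2 kcal/mol after the change, 0.1 kcal/mol apart.

In this class, where 182 pairs of 134 reactions are counted, one reaction energy shifts by 1.7 kcal/mol and a pair's difference by 0.5 kcal/mol (median sizes); in eight pairs out of ten the difference changes by 0.9 kcal/mol at most; 102 pairs can be ranked in electronic energy, and in free energy the ranking is unchanged in 87, reversed in none and lost, as too close, in 15; the pairs counted for the class include this pair.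

If a further pair from the class is to be judged, take the difference as it stands in electronic energy and use that value in free energy: eight pairs out of ten stay within 0.9 kcal/mol; the lower member stays the lower in 87 of 102 pairs that can be ranked; for a single reaction energy the median shift is 1.7 kcal/mol: at least twice a difference's 0.5 kcal/mol; what is measured is the change of the kind of energy, not the error of the harmonic treatment.

In this pair the difference changes by 0.1 kcal/mol, within the rule's 0.9 kcal/mol; in electronic energy as in free energy, the lower reaction energy belongs to the methyl member.

How often such an estimate holds was counted on some computed cases of the class; for further cases it may hold less often.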